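`C[C:6](=[CH2:4])[CH-:2][N+:7](c1cc(F)cc(F)c1)=[CH2:8]`

C8-C4 is the one bond to be made in `C[C:6](=[CH2:4])[CH-:2][N+:7](c1cc(F)cc(F)c1)=[CH2:8]>>C[C:6]1=[CH:2][N:7](c2cc(F)cc(F)c2)[CH2:8][CH2:4]1`, and no bond is lost outright. The reactant is an open-chain species with formal charges on two neighbouring atoms: N7 bears the positive charge and C2, a carbon with one hydrogen, bears the negative charge. N7 carries a phenyl ring with a fluorine atom at each meta position, and it is double-bonded to C8, a methylene end. On the other side of C2 stands C6, which bears a methyl group and is double-bonded to C4, a second methylene end. C8 and C4 are the two termini of a five-atom chain that runs through N7, C2 and C6. As C8 and C4 join, N7-C8 drops to a single bond, C6-C4 drops to a single bond and C2-C6 rises to a double bond. The formal charges on N7 and C2 disappear in the same step. The product is a neutral molecule with one new five-membered ring. In it, C8 and C4 are adjacent methylene groups, and N7 has three single bonds.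

For this reaction's class there is a card (the numbers of one class's reactions, counted together), made from 49 reactions that we computed ourselves; as drawn, each is a 1,5-electrocyclisation of a C-vinyl azomethine ylide; all of them start from an N-methyl azomethine ylide with a CH2 end and a 1-substituted vinyl group on its other carbon, or an azomethine ylide with a CH2 end and a prop-1-en-2-yl group on its other carbon and a carbon group on nitrogen. The setting: electronic energy, ωB97M-V/def2-TZVP//B3LYP-D3(BJ)/def2-SVP, the gas phase; a barrier is measured from the minimum at the reactant end of the path. The card's barriers: median 8.8 kcal/mol; eight in ten from 7.5 kcal/mol to 10.5 kcal/mol. With each member left out in turn, the median of the others misses its barrier by 1.0 kcal/mol on the mean and comes within two kcal/mol for 88% of them. The estimate for this reaction is 8.8 kcal/mol: the median of the members beside it. For this reaction the calculation gives a barrier of 7.5 kcal/mol. Held against the range that eight in ten of the card's barriers fill, this barrier lies at its lower edge, within 0.1 kcal/mol of that end. At 1.3 kcal/mol too high, the estimate's miss is larger than the card's mean error of 1.0 kcal/mol. At the saddle point, for C8-C4 the card's middle eight tenths run from 2.43 Å to 2.54 Å, the card's estimate is 2.50 Å, the calculated length 2.53 Å.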